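Which bonds does the step `CC[S@:2](=O)[O:7][CH2:9][C:3]#[C:5]c1ccccc1>>CC[S@:2](=O)(=[O:7])[C:5](c1ccccc1)=[C:3]=[CH2:9]` make and break, and what stands at its reacting atoms? C5-S2 forms and C9-O7 breaks. As drawn, from left to right, this step is a [2,3] rearrangement of a propargyl sulfinate to an allenyl sulfone. The reactant is a sulfinate ester. S2 carries an ethyl group, one oxygen drawn double-bonded to it, and O7, and it is drawn as a stereocentre. O7 is singly bonded to S2 and to the methylene carbon C9. C9 is joined to C3, one end of a carbon-carbon triple bond whose other end, C5, bears a phenyl ring. The atoms S2, O7, C9, C3 and C5 make an open chain of five, and the new bond joins the two ends of that chain. The product is a sulfone, in which S2 carries the ethyl group, two oxygens drawn double-bonded, and C5. O7 is one of those two oxygens and is bonded to S2 alone, and O7-S2 rises to a double bond. C5-C3 drops to a double bond. C3-C9 rises to a double bond. C3 is the middle carbon of an allene. At one end of the allene, C5 holds the phenyl ring and the sulfur; at the other, C9 is a methylene end with two hydrogens. Each reaction energy is taken between the reactant and the product, each at its lowest located minimum; the energies are electronic, in the gas phase; the two levels differ in how the energy is computed, not in the structures: the geometries are those of B3LYP-D3(BJ)/def2-SVP. This step's reaction energy is -7.8 kcal/mol at M06-2X/def2-TZVP and -11.5 kcal/mol at ωB97M-V/def2-TZVP; that is a shift of -3.7 kcal/mol. For this class (78 counted steps), the median shift is -3.1 kcal/mol, with eight of ten between -3.6 kcal/mol and -2.5 kcal/mol; this step is among those counted and lies under that span. As to a further step of the class, take 3.1 kcal/mol off its reaction energy at M06-2X/def2-TZVP to estimate the one at ωB97M-V/def2-TZVP, with a margin of 0.6 kcal/mol, that span's farthest reach from its median; that margin is on the change of level alone. Worked on this step, -7.8 kcal/mol less 3.1 kcal/mol makes -10.9 kcal/mol, against -11.5 kcal/mol at ωB97M-V/def2-TZVP; the two values lie 0.6 kcal/mol apart, inside the margin; since the margin is the span's longer side, a step beyond the end nearer the median can still lie inside it.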